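In both reactions a sulfide meets the same three-membered peroxide ring, `C[C:3]1(C(F)(F)F)[O:1][O:5]1`, whose carbon C3 bears a methyl and a trifluoromethyl group and is bonded to both ring oxygens, O1 and O5. The whole step reads `C[S:7]C.C[C@:3]1(C(F)(F)F)[O:1][O:5]1>>C[S:7](C)=[O:1].C[C:3](C(F)(F)F)=[O:5]`. The bond S7-O1 forms, O1-O5 breaks and O1-C3 breaks, and C3 keeps O5 in the ketone `CC(=O)C(F)(F)F`. The one change is made on the sulfide: `C[S:7]C` carries two methyl groups on S7, whereas `CC[S:7]C` carries one methyl and one ethyl group. The varied group sits directly on S7, an atom that receives a new bond.

From the structures one would expect the ethyl group to push a little electron density toward sulfur and to make the attacking lone pair somewhat more reactive. The forecaster reasoned that the added carbon might touch the peroxide partner, but it thought that this contact would also bring some attraction. The forecaster concluded that the two barriers would be effectively the same, with a gap expected to be very small.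

For the energies, barriers are counted from the separated molecules; unless something else is named they are given in electronic energy, in the gas phase, at ωB97M-V/def2-TZVP//B3LYP-D3(BJ)/def2-SVP. On the ranking of the two members, the blind forecast that the two barriers would come out about the same does not hold: the barrier in electronic energy above the separated molecules at ωB97M-V/def2-TZVP//B3LYP-D3(BJ)/def2-SVP in the gas phase for the ethyl member, 2.2 kcal/mol, is lower than that for the methyl member, 4.5 kcal/mol. The barrier in electronic energy above the separated molecules at ωB97M-V/def2-TZVP//B3LYP-D3(BJ)/def2-SVP in the gas phase of the methyl member lies 2.3 kcal/mol above that of the ethyl member. Concerning the size of that gap, the blind forecast of 0.4 kcal/mol for the gap between the two barriers in electronic energy above the separated molecules at ωB97M-V/def2-TZVP//B3LYP-D3(BJ)/def2-SVP in the gas phase came out 1.9 kcal/mol too small.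

The transition states come next, and here by bond order is meant the Wiberg bond order in the IAO basis, by charge the IAO charge, at B3LYP-D3(BJ)/def2-SVP. In position along the path, the transition state is early in both members. The varied group stands on S7, and the bond to ask about at once is S7-O1. In the optimised saddle point S7-O1 is further along than O1-C3 at the transition state of the methyl member. The peroxide bond is the next one to consider: at the transition state of the methyl member, O1-O5 is further along than O1-C3, and at the transition state of the ethyl member, O1-O5 is further along than O1-C3. Averaged over the bonds, the mean share of their change in bond order that the three forming and breaking bonds have made at the transition state of the ethyl member, 14%, is smaller than that at the transition state of the methyl member, 20%.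

The charges on the reacting atoms can be set side by side as well. On sulfur, the charge on S7 at the transition state of the methyl member, 0.33 e, is more positive than that at the transition state of the ethyl member, 0.25 e. On the transferred oxygen, the charge on O1 at the transition state of the ethyl member, -0.29 e, is more positive than that at the transition state of the methyl member, -0.32 e. The remaining oxygen appears as O5 with a charge of -0.35 e at the transition state of the methyl member and as O5 with a charge of -0.33 e at the transition state of the ethyl member. Elsewhere, the two members are about the same in the charge on C3 and the synchronicity, all at the transition state.

As to where the step ends, the reaction energy in electronic energy between the separate, relaxed molecules of the two sides at ωB97M-V/def2-TZVP//B3LYP-D3(BJ)/def2-SVP in the gas phase for the ethyl member, -51.2 kcal/mol, and that for the methyl member, -50.5 kcal/mol, are about the same. At the level of the geometries themselves, the barrier in electronic energy above the separated molecules at B3LYP-D3(BJ)/def2-SVP in the gas phase for the ethyl member, -7.7 kcal/mol, and that for the methyl member, -7.0 kcal/mol, are about the same.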